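Let us begin with what the forecaster has in hand: the structures, the bonds that change, the level and the medium. It has no number from the calculation, so it cannot see a single distance, charge or energy. On the board we write the step: `[H]/N=[C:6](C)/[CH:1]=[CH:9]\[O:5]O>>[H]/N=[C:6](\C)[O:5]O.[CH:9]#[CH:1]`

Let us read the left side. C6 carries the imine nitrogen and the methyl group, and it is joined to C1. C1 and C9 share a double bond, and C9 carries O5, the peroxide oxygen, whose partner oxygen ends in a hydrogen. On the right, C6 is bonded to O5 in `[H]/N=[C:6](\C)[O:5]O`, and C1 and C9 leave as acetylene, `[CH:9]#[CH:1]`. Two bonds break, C6-C1 and C9-O5, and one forms, C6-O5. At the transition state the reacting atoms form a ring of four atoms: C6, C1, C9 and O5.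

The forecaster reasoned that three bond changes in one small ring should be awkward in geometry and poorly matched electronically. It thought a carbon-carbon bond and a carbon-oxygen bond would go, and it thought one carbon-oxygen bond and the weaker second pi bond of an alkyne would come. The forecaster concluded that the step should be endothermic. It then guessed a barrier from those two arguments. The forecaster inferred that such a step should have a late transition state. The forecaster pictured C6-C1 as clearly stretched at the saddle point, and it pictured C6-O5 as still long but clearly engaged.

Now we turn to the calculation, and we start by fixing our terms: energies are given in electronic energy at ωB97M-V/def2-TZVP//B3LYP-D3(BJ)/def2-SVP in the gas phase, unless something else is named, and a barrier is counted from the minimum at the reactant end of the path. How high is the step? The calculation gives a 91.9 kcal/mol barrier in electronic energy above the minimum at the reactant end of the path at ωB97M-V/def2-TZVP//B3LYP-D3(BJ)/def2-SVP in the gas phase. The blind forecast of 55.0 kcal/mol for the barrier in electronic energy above the minimum at the reactant end of the path at ωB97M-V/def2-TZVP//B3LYP-D3(BJ)/def2-SVP in the gas phase came out 36.9 kcal/mol too low. Across the whole step, the computed balance is a 29.9 kcal/mol reaction energy in electronic energy between the minima at the two ends of the path at ωB97M-V/def2-TZVP//B3LYP-D3(BJ)/def2-SVP in the gas phase.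

Let us go round the ring, beginning with the carbon-carbon bond that breaks. The optimised structure opens with a C6-C1 distance of 1.46 Å at the reactant end of the path, and the saddle point has a C6-C1 distance of 2.28 Å at the transition state. The forecast of 2.10 Å for C6-C1 came out 0.18 Å too short.

Next comes the bond that forms. The new bond C6-O5 comes to a C6-O5 distance of 1.35 Å at the product end of the path, and the saddle point carries a C6-O5 distance of 1.53 Å at the transition state. The forecast of 1.95 Å for C6-O5 came out 0.42 Å too long.

The third bond on our ring breaks as well. Here we write a C9-O5 distance of 1.33 Å at the reactant end of the path, and then a C9-O5 distance of 1.65 Å at the transition state.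

Distances alone leave us wanting a measure of the bonding, and here by bond order is meant the Wiberg bond order in the IAO basis, by charge the IAO charge, at B3LYP-D3(BJ)/def2-SVP. At the saddle point we find a C6-O5 bond order of 0.75 at the transition state and a C6-C1 bond order of 0.23. Beside them we put a C9-O5 bond order of 0.58. For the two carbons that leave as acetylene, the calculation has a C9-C1 bond order of 2.19. The bond order of C6-C1 at the transition state, 0.23, is smaller than that of C9-O5, 0.58.

Let us put the charges on the board, each ring atom at both points. We write C6 with a charge of 0.20 e at the reactant end of the path, and then C6 with a charge of 0.37 e at the transition state. Its neighbour appears as C1 with a charge of -0.28 e at the reactant end of the path, and then C1 with a charge of -0.41 e at the transition state. Across the ring we have C9 with a charge of 0.12 e at the reactant end of the path, and then C9 with a charge of -0.05 e at the transition state. The oxygen completes the set with O5 with a charge of -0.13 e at the reactant end of the path, and then O5 with a charge of -0.07 e at the transition state.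

How far has each bond come? C6-O5 stands at 69% of its change in bond order. C6-C1 stands at 79% of its change in bond order. C9-O5 stands at 51% of its change in bond order. Over the ring as a whole, the three forming and breaking bonds have made 67% of their change in bond order on average. The position of the saddle point: the blind forecast that the transition state would be late holds: the saddle point is late.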